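Read off the drawing, the case has one ring and two alkenes. The ring is `O=c1cccco1`, and its two partners are `C=Cc1cccc(C#N)c1`, which carries a 3-cyanophenyl group, and `C=CC1CC1`, which carries a cyclopropyl group. The reaction of the 3-cyanophenyl member, with labels on the reacting atoms, is `O=c1o[cH:2][cH:9][cH:7][cH:4]1.N#Cc1cccc([CH:3]=[CH2:5])c1>>N#Cc1cccc([C@H:3]2[C@H:2]3OC(=O)[C@H:4]([CH:7]=[CH:9]3)[CH2:5]2)c1`. Two bonds form, C2-C3 and C4-C5, and the product is a bicyclic lactone with a double bond between C7 and C9. The cyclopropyl member is drawn with the same labels. The one group that differs sits on C3, an atom that gains a bond, while C5 is an unsubstituted methylene end in both members.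

The forecaster reasoned that the lactone would draw density from the ring and that the ring would pair best with a comparatively electron-rich double bond. The forecaster argued that a meta cyano group would pull density out of the aryl ring and leave a weaker donor. It reasoned that the cyclopropyl group would feed density into the alkene through its bent ring bonds. The forecaster concluded that the cyclopropyl member would have the lower barrier, and it judged that the gap would come mainly from the lost donor strength on the aryl side.

Energies are given in electronic energy at ωB97M-V/def2-TZVP//B3LYP-D3(BJ)/def2-SVP in the gas phase, unless something else is named, and a barrier is counted from the separated molecules. The blind forecast that the cyclopropyl member would have the lower barrier does not hold: the barrier in electronic energy above the separated molecules at ωB97M-V/def2-TZVP//B3LYP-D3(BJ)/def2-SVP in the gas phase for the 3-cyanophenyl member, 19.0 kcal/mol, is lower than that for the cyclopropyl member, 21.5 kcal/mol. On the size of the gap, the blind forecast of 1.5 kcal/mol for the gap by which the cyclopropyl member would lie below the other, both barriers taken in electronic energy above the separated molecules at ωB97M-V/def2-TZVP//B3LYP-D3(BJ)/def2-SVP in the gas phase, came out 4.0 kcal/mol too large.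

As for the change of group itself, the barrier in electronic energy above the separated molecules at ωB97M-V/def2-TZVP//B3LYP-D3(BJ)/def2-SVP in the gas phase of the 3-cyanophenyl member lies 2.5 kcal/mol below that of the cyclopropyl member. For comparison, the barrier in electronic energy above the separated molecules at B3LYP-D3(BJ)/def2-SVP in the gas phase for the 3-cyanophenyl member, 14.7 kcal/mol, is lower than that for the cyclopropyl member, 17.6 kcal/mol.

The group stands on C3. The next bond to ask about is C2-C3. C2-C3 at the transition state of the cyclopropyl member, 2.20 Å, is shorter than that bond at the transition state of the 3-cyanophenyl member, 2.25 Å. The bond orders are of Wiberg's kind, in the IAO basis, at B3LYP-D3(BJ)/def2-SVP. In these terms, the share of its change in bond order that C2-C3 has made at the transition state of the cyclopropyl member, 40%, and that at the transition state of the 3-cyanophenyl member, 38%, are about the same.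

Then comes C4-C5, at the methylene end: C4-C5 at the transition state of the cyclopropyl member, 2.21 Å, is longer than that bond at the transition state of the 3-cyanophenyl member, 2.13 Å. In bond order, C4-C5 stands at 40% of its change in bond order at the transition state of the cyclopropyl member, and C4-C5 stands at 45% of its change in bond order at the transition state of the 3-cyanophenyl member.

Each member can now be read on its own. Within the cyclopropyl member, C4-C5 at the transition state of the cyclopropyl member, 2.21 Å, and C2-C3, 2.20 Å, are about the same, and at the transition state of the cyclopropyl member, C4-C5 and C2-C3 are about equally far along. Within the 3-cyanophenyl member, C2-C3 at the transition state of the 3-cyanophenyl member, 2.25 Å, is longer than C4-C5, 2.13 Å. As for position along the path, the transition state of the cyclopropyl member is early, while the transition state of the 3-cyanophenyl member is central.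

At the end of the step, the reaction energy in electronic energy between the separate, relaxed molecules of the two sides at ωB97M-V/def2-TZVP//B3LYP-D3(BJ)/def2-SVP in the gas phase for the cyclopropyl member, -30.5 kcal/mol, is lower than that for the 3-cyanophenyl member, -29.1 kcal/mol.

Does the C4-C5 distance go along with the barrier here?

In this pair the lower barrier in electronic energy above the separated molecules at ωB97M-V/def2-TZVP//B3LYP-D3(BJ)/def2-SVP in the gas phase goes with the shorter C4-C5 distance at the transition state.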